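`c1cncc(C2CC[C:3](=[O+:2][O-:8])CC2)c1`

The reacting carbon C3 is a member of a cyclohexane ring and is flanked there by two methylene groups, in the reaction drawn as `c1cncc(C2CC[C:3](=[O+:2][O-:8])CC2)c1>>c1cncc(C2CC[C:3]3(CC2)[O:8][O:2]3)c1`. As drawn, from left to right, this step is a closure of a carbonyl oxide to a dioxirane. Outside the ring, C3 carries a double bond to O2, and O2 is bonded in turn to the terminal oxygen O8. O2 bears a positive formal charge and O8 a negative formal charge, and C3 carries no hydrogen. The ring carbon opposite C3 bears a pyridine ring, attached through the carbon meta to the pyridine nitrogen. In the step, the terminal oxygen O8 bonds to C3: C3-O8 forms. In the same step, C3-O2 drops to a single bond. The product `c1cncc(C2CC[C:3]3(CC2)[O:8][O:2]3)c1` holds a new three-membered ring of one carbon and two oxygens, a dioxirane, joined in spiro fashion to the cyclohexane ring at C3, which now bears single bonds to both oxygens. Both formal charges are gone. Measured from the reactant at its lowest located minimum, the two barriers share one level, B3LYP-D3(BJ)/def2-SVP in the gas phase, which also gave geometries and harmonic frequencies; in this class one molecule passes through the saddle point. Zero-point energy is what a molecule's vibrations keep at absolute zero; a barrier takes in its change from starting point to saddle point. In electronic energy the barrier is 21.4 kcal/mol, with zero-point energy 20.9 kcal/mol: this step's correction comes to -0.5 kcal/mol. -0.9 kcal/mol is the median correction over 32 of the class's steps, and -1.4 kcal/mol to -0.7 kcal/mol holds four in five of them; the step told here lies over that range. With 0.9 kcal/mol taken off, the electronic barrier met the barrier with zero-point energy within 0.5 kcal/mol in at least four of five counted steps; the same serves for a further step of the class. Here: 21.4 kcal/mol less 0.9 kcal/mol leaves 20.5 kcal/mol, against 20.9 kcal/mol computed: 0.4 kcal/mol apart, inside the margin; the margin is the longer of that range's two sides from the median, so a step beyond the end nearer the median can still lie inside it.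

How often such an estimate holds was counted on some computed cases of the class; for further cases it may hold less often.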